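I start with what is drawn. The reactant is `FC(F)(F)O/[C:3](=[CH:4]/[CH:5]=[CH2:9])[CH:7]=[CH2:1]`. It is an open chain of six carbons. C3 carries the trifluoromethoxy group, bound through its oxygen. C3 also carries a vinyl arm, C7 and then the terminal methylene C1. Across the double bond from C3 sits C4, a carbon with one hydrogen. C4 leads on to C5 and then to the terminal methylene C9. The two chain ends are plain methylene carbons. The substituent stands on an inner carbon of the chain.

Now the product, `FC(F)(F)O[C:3]1=[CH:7][CH2:1][CH2:9][CH:5]=[CH:4]1`. It is a six-membered ring with two double bonds. I compare the two drawings bond by bond. C9-C1 forms, and that new bond joins the two ends. C5-C4 rises to a double bond. C3-C7 rises to a double bond. C9-C5 drops to a single bond. C4-C3 drops to a single bond. C7-C1 drops to a single bond. One bond forms and none breaks outright.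

What would one expect from this alone? The forecaster reasoned that the substituent, on an inner carbon, would not engage the ends where the bond forms. It reasoned that the trifluoromethyl group should damp the oxygen, so the barrier should stay near that of the unsubstituted triene. The forecaster thought the new bond and the shifting double bonds would move in a single motion, so the transition state should lie about midway. It expected no intermediate on the way.

Now I walk the path. I fix my conventions: energies are given in electronic energy at B3LYP-D3(BJ)/def2-SVP in the gas phase, unless something else is named, and a barrier is counted from the minimum at the reactant end of the path. For the bond orders, the charges are IAO charges and the bond orders are of Wiberg's kind, in the IAO basis.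

I watch the distance between the two chain ends. At my opening point, 3% into the stretch of the path in which the bonds change, the electronic energy at B3LYP-D3(BJ)/def2-SVP in the gas phase stands at 5.9 kcal/mol above the minimum at the reactant end of the path; C9-C1 is 2.83 Å long (bond order 0.06).

Next I ask how high the top is. The calculation finds a barrier of 18.2 kcal/mol in electronic energy above the minimum at the reactant end of the path at B3LYP-D3(BJ)/def2-SVP in the gas phase. On the same geometry, the second level yields a barrier of 22.2 kcal/mol in electronic energy above the minimum at the reactant end of the path at ωB97M-V/def2-TZVP//B3LYP-D3(BJ)/def2-SVP in the gas phase. On the height, the blind forecast of 30.0 kcal/mol for the barrier in electronic energy above the minimum at the reactant end of the path at B3LYP-D3(BJ)/def2-SVP in the gas phase was 11.8 kcal/mol too high.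

Where does that top lie along the stretch? As to its place, the blind forecast that the transition state would be central holds: judged by how far the bond changes have come, the transition state is central.

I go past the top and look at the same pair of atoms again. There, 74% into the stretch of the path in which the bonds change, the electronic energy at B3LYP-D3(BJ)/def2-SVP in the gas phase stands at 8.7 kcal/mol above the minimum at the reactant end of the path; C9-C1 is 1.99 Å long (bond order 0.79).

One question is left, the form of the path as a whole. The blind forecast that the path would run in one stage holds: the path runs in one stage.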